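`CC[c:6]1c[cH:3][cH:5][cH:4][c:7]1[O:8][CH2:12][CH:1]=[CH2:11]>>CC[C:6]1=C[CH:3]=[CH:5][C@H:4]([CH2:11][CH:1]=[CH2:12])[C:7]1=[O:8]`

`Br[c:6]1c[cH:3][cH:5][cH:4][c:7]1[O:8][CH2:12][CH:1]=[CH2:11]>>Br[C:6]1=C[CH:3]=[CH:5][C@@H:4]([CH2:11][CH:1]=[CH2:12])[C:7]1=[O:8]`

The two reactions drawn here belong to one class: read from left to right, each is a Claisen-type [3,3]-sigmatropic rearrangement of an allyl vinyl or allyl aryl ether, sulfide or amine.

Both reactions share one skeleton: a benzene ring carries an allyl ether chain, in which O8 joins the ring carbon C7 to the methylene carbon C12, C12 is bonded to C1, and C1 is double-bonded to the terminal carbon C11. C4 is a ring carbon bonded to C7 and bearing one hydrogen. In both reactions C4-C11 forms and O8-C12 breaks. In the same step C7-O8 rises to a double bond, C12-C1 rises to a double bond and C1-C11 drops to a single bond, so the allyl chain is attached through C11 in the product. Within the ring, C4-C7, C4-C5 and C7-C6 drop to single bonds, and C5-C3 rises to a double bond. The one group that differs sits on C6: the ethyl member carries an ethyl group there, the bromo member a bromine atom. C6 is bonded to C7, which places the group next to a reacting atom; C6 itself belongs to neither C4-C11 nor O8-C12. Each product is a cyclohexadienone with a ketone at C7, the allyl chain and one hydrogen on C4, and the ethyl group or bromine atom still on C6.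

Which barrier is the lower is said only for gaps over 1.0 kcal/mol; every barrier below is an electronic energy at B3LYP-D3(BJ)/def2-SVP; both members' barriers are counted from the reactant at its lowest located minimum; both media use one set of geometries, optimised in the gas phase.

The ethyl member comes to a barrier of 33.5 kcal/mol in the gas phase, the bromo member to one of 32.7 kcal/mol, a gap of 0.8 kcal/mol: too close to call.

In a conductor-like polarizable continuum model of acetonitrile one finds a barrier of 32.0 kcal/mol for the ethyl member and of 30.9 kcal/mol for the bromo member: the two lie 1.1 kcal/mol apart, and the bromo member has the lower barrier.

The ethyl member's barrier moves by -1.5 kcal/mol from the gas phase to the conductor-like model of acetonitrile, the bromo member's by -1.8 kcal/mol; the bromo member's barrier less the ethyl member's makes a gap of -0.8 kcal/mol before the change and of -1.1 kcal/mol after, a move of 0.3 kcal/mol.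

Taking the counted pairs of the class together, 1,613 pairs of 1,651 reactions, barriers move by 1.3 kcal/mol in the median, gaps by 0.4 kcal/mol, each taken without its sign; in eight of ten pairs the gap moves by 1.0 kcal/mol at most; taken over the 927 pairs whose gap is called in the gas phase: the same order in the conductor-like model of acetonitrile in 796, the other order in 1, too close to call in 130; this pair is one of those counted.

When a further pair of the class is taken up, carry the gap over from the gas phase to the conductor-like model of acetonitrile unchanged and allow 1.0 kcal/mol, which covers eight cases of ten; a single barrier is another matter: its median move, 1.3 kcal/mol, is at least twice the gap's, 0.4 kcal/mol; the 1.0 kcal/mol comes from the spread of the gaps' moves and says nothing of the error of the continuum model.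

Worked on this pair: a move of 0.3 kcal/mol, within the allowance of 1.0 kcal/mol; in the gas phase the two are too close to call; in the conductor-like model of acetonitrile the bromo member has the lower barrier.

How often such an estimate holds was counted on some computed cases of the class; for further cases it may hold less often.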